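Which bonds change in this step? Start from the drawing: `[Rh+2:2]<-1<-2<-3<-4(<-[n:3]5n(c(ccc5-c5[cH:1]cccc5)=O)CCC(=S)N5CCCC5)(<-[cH]5[cH-]1[cH]4[cH]2[cH]35)[O:5]C(=[O:6])C(C)(C)C>>[Rh+2:2]<-1<-2<-3<-4<-5([c:1]6ccccc6-c6ccc(n([n:3]65)CCC(N5CCCC5)=S)=O)(<-[O:5]=C([OH:6])C(C)(C)C)<-[cH-]5[cH]4[cH]1[cH]3[cH]25` As drawn, Rh2-C1 and H1-O6 form, and C1-H1 breaks. What happens here is a carbon-hydrogen cleavage at rhodium in which a bound carboxylate takes the hydrogen. In the starting complex Rh2 bears cyclopentadienyl and pivalate, and the ring nitrogen N3 of the pyridazinone completes the set on the metal. The neighbouring ring nitrogen carries a chain ending in a pyrrolidine thioamide. The origin of both geometries and energies is a neural network potential named OrbMol v2. It is not drawn, but at the start C1 is in contact with Rh2. This is one step of the cycle, from a complex taken as formed.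

A forecaster saw the drawing, the kind of step and a note on the starting form, and no number. The forecaster reasoned that the aryl ring had already turned toward the metal and that the pivalate held on through O5 alone, leaving O6 free, so much of the cost had been paid before the start and the barrier should be modest. It judged that the bare cyclopentadienyl ring left the cationic metal electrophilic and that pivalate, a fairly strong base, would pull H1 well through O6, while the forming ring, which needed the aryl and pyridazinone rings nearly coplanar, added some strain. For the end it weighed a strong rhodium-aryl bond and a saturated metal, with neutral pivalic acid held through its carbonyl oxygen, against the loss of the anionic oxygen donor, and it settled on moderate exothermicity. At the saddle it pictured a concerted proton transfer, with Rh2-C1 almost formed, C1-H1 well stretched and the proton roughly midway.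

Now the calculation. OrbMol v2 approximates ωB97M-V/def2-TZVPD, and a small network trained at that level on similar steps corrected the electronic energies. The whole is a cation with one charge, treated without a counterion. The zero is the starting form, with gas-phase electronic energy. The step passes through a saddle point 6.1 kcal/mol above the start. The barrier belongs to one starting conformer. The barrier counts from the form with a free carboxylate arm, not from the chelate. On the barrier the forecaster offered 10.0 kcal/mol, which is 3.9 kcal/mol too high. Counted from the start, the final form is 12.2 kcal/mol lower. For end minus start the guess was -5.0 kcal/mol, 7.2 kcal/mol too high. The final form then faces a return barrier of 18.3 kcal/mol. The electronic energies contain no zero-point energy, while a hydrogen moves in this step.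

Turn next to the geometry. In the starting form Rh2-C1 is 2.53 Å, at the top of the barrier 2.20 Å, in the final form 2.02 Å. The forecast of 2.17 Å for Rh2-C1 at the transition state lay 0.03 Å too short. C1-H1 goes from 1.09 Å in the starting form to 1.29 Å at the top of the barrier. On C1-H1 at the transition state the forecaster offered 1.33 Å, which is 0.04 Å too long. H1-O6 goes from 1.37 Å at the top of the barrier to 0.98 Å in the final form. Rh2-O5 goes from 2.02 Å through 2.06 Å at the top of the barrier to 2.14 Å. The angle C1-H1-O6 is 166° at the top of the barrier. The angle N3-Rh2-C1 is 77° at the top of the barrier and 78° in the final form. The angle O5-Rh2-C1 measures 101° at the top of the barrier.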